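The groups on and next to the reacting atoms can be read from the reaction as drawn: `COC(=O)c1ccc([C@H:3]2O[CH2:8][CH:5]=[CH:7]2)cc1>>COC(=O)c1ccc(-[c:3]2o[cH:8][cH:5][cH:7]2)cc1.[H][H]`. The step drawn here, read from left to right, is a loss of dihydrogen from a five-membered ring (a 1,4-elimination across the ring).

The reactant, `COC(=O)c1ccc([C@@H:3]2[CH:7]=[CH:5][CH2:8]O2)cc1`, is a dihydrofuran: a five-membered ring of one oxygen and four carbons. C3 is a ring carbon bonded to the ring oxygen, to C7 and to H3, and it carries the aryl group, a benzene ring with a methyl ester group para to C3. C3 is the one stereocentre of the reactant. C8 stands on the other side of the ring oxygen; it is a methylene carbon bearing H8 and one further hydrogen, and it is bonded to C5. C5 and C7 are the two alkene carbons of the ring, each with one hydrogen, joined to each other by the ring's double bond. The ring oxygen lies between C3 and C8, the two carbons that lose hydrogen.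

Two bonds break, H3-C3 and C8-H8, one at each of these carbons, and one bond forms, H3-H8, which leaves as dihydrogen, `[H][H]`. C3-C7 rises to a double bond, C5-C8 rises to a double bond, and C7-C5 drops to a single bond. No bond of the ester group, the benzene ring or the ring oxygen stands among those that change. The new ring is a furan, `COC(=O)c1ccc(-[c:3]2[cH:7][cH:5][cH:8]o2)cc1`: C3 now bears the aryl group and no hydrogen, and C8 bears one hydrogen.

Barriers from the reactant at its lowest located minimum, in electronic energy, in the gas phase, on geometries optimised at B3LYP-D3(BJ)/def2-SVP. This step's barrier reads 49.1 kcal/mol at B3LYP/def2-SVP and 48.2 kcal/mol at B3LYP-D3(BJ)/def2-SVP, a move by -0.9 kcal/mol. Among the 149 steps of its class computed alike the median move is -1.5 kcal/mol; between -2.1 kcal/mol and -0.9 kcal/mol lie eight of ten: this step lies at the upper edge of that span. In eight of ten or more of these steps the class's median, added to the barrier at B3LYP/def2-SVP, gave the barrier at B3LYP-D3(BJ)/def2-SVP to within 0.6 kcal/mol: on a next step of the class computed alike allow for that much. For this step too the sum came within the allowance: 47.6 kcal/mol, 0.6 kcal/mol from its barrier at B3LYP-D3(BJ)/def2-SVP.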